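`C[N+:8]([B-:2](F)(F)[CH2:6][C:1](c1ccc(Br)cc1)=[CH2:7])=[CH2:3]>>C[N:8]([B:2](F)F)[CH2:3][CH2:7][C:1](c1ccc(Br)cc1)=[CH2:6]`

`C[N+:8]([B-:2](F)(F)[CH2:6][C:1](c1cccc(C#N)c1)=[CH2:7])=[CH2:3]>>C[N:8]([B:2](F)F)[CH2:3][CH2:7][C:1](c1cccc(C#N)c1)=[CH2:6]`

Each of the two reactions drawn here, read from left to right, is a transfer of the allyl group from boron to the imine carbon within the adduct of an allylborane with an imine, over a ring of six, giving an aminoborane.

The single change between the two structures is the substituent on the aryl ring at C1: the 4-bromophenyl member has a bromine atom para to the ring carbon bonded to C1, and the 3-cyanophenyl member has a cyano group meta to that carbon. The aryl ring stands directly on C1, one of the reacting atoms, which keeps its three neighbours throughout; the bromine atom and the cyano group stand further off, on the aryl ring. The rest of the two reactants is identical. In each, B2 carries two fluorine atoms and the allyl group, attached through C6, and is also bonded to N8; B2 bears a formal negative charge. N8 bears a formal positive charge, a methyl group and a double bond to the methylene carbon C3. Within the allyl group, C6 is joined by a single bond to C1, and C1 by a double bond to the terminal carbon C7. In the reaction as drawn, C7-C3 forms and C6-B2 breaks. In the same step, C7-C1 drops to a single bond, C1-C6 rises to a double bond and N8-C3 drops to a single bond. Each product is neutral, with no formal charges. N8 carries the methyl group, C3 and B2, and B2 has three neighbours: N8 and two fluorine atoms. C3 is joined to C7, C7 to C1, and C1 carries the aryl ring and the methylene end C6.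

Gaps of 1.0 kcal/mol or less are left uncalled; both members' barriers are counted from the reactant at its lowest located minimum; the energies in both media rest on the geometries optimised in the gas phase; the numbers compared are electronic energies at B3LYP-D3(BJ)/def2-SVP. Each member's transition state is a boat; the chair paths are not compared here.

The 4-bromophenyl member's barrier stands at 11.8 kcal/mol and the 3-cyanophenyl member's at 13.6 kcal/mol in the gas phase; the 4-bromophenyl member's is the lower by 1.8 kcal/mol.

In a conductor-like polarizable continuum model of toluene the barrier is 13.5 kcal/mol for the 4-bromophenyl member and 14.8 kcal/mol for the 3-cyanophenyl member; the 4-bromophenyl member's is the lower by 1.3 kcal/mol.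

With the change of medium the 4-bromophenyl member's barrier moves by +1.7 kcal/mol and the 3-cyanophenyl member's by +1.2 kcal/mol; taken as the 3-cyanophenyl member's barrier less the 4-bromophenyl member's, the gap is +1.8 kcal/mol in the gas phase and +1.3 kcal/mol in the conductor-like model of toluene, a move of 0.5 kcal/mol.

With 101 pairs of 97 reactions of this class counted, by size, the median move is 1.2 kcal/mol for a barrier and 0.3 kcal/mol for a gap, and eight gaps of ten move by 0.6 kcal/mol or less; 71 of the pairs have a gap that is called in the gas phase: in the conductor-like model of toluene the order is kept in 66 of these, turned round in none and too close to call in 5; this pair is among those counted.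

Turning to a further pair of the class, the estimate of the gap in the conductor-like model of toluene is the gap in the gas phase, to within 0.6 kcal/mol in eight cases of ten; a barrier by itself moves by 1.2 kcal/mol in the median, at least twice as far as a gap (0.3 kcal/mol); how true the continuum model is lies outside these numbers.

Here the gap moves by 0.5 kcal/mol, which is within the allowance of 0.6 kcal/mol; the pair's order holds: the 4-bromophenyl member has the lower barrier in the gas phase and in the conductor-like model of toluene.

How often such an estimate holds was counted on some computed cases of the class; for further cases it may hold less often.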